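Which bonds change in this step, and how high is its barrier?

The drawing `CN(C)[C:3]([O:4][CH2:6][CH:5]=[CH2:9])=[S:1]>>CN(C)[C:3](=[O:4])[S:1][CH2:9][CH:5]=[CH2:6]` has a dimethylamino group on C3, the carbon that carries both S1 and O4. As drawn, from left to right, this step is a [3,3] rearrangement of an O-allylic thiono compound to the S-allylic thiolo compound, drawn as one step.

In the reactant, S1 is double-bonded to C3 and O4 is single-bonded to it, and O4 carries an allyl group through its methylene carbon C6. C5 is the middle carbon of that allyl group, with one hydrogen, and C9 is its terminal methylene carbon, double-bonded to C5. Only hydrogens stand on C6, C5 and C9 beyond the bonds named here. The new bond S1-C9 forms and O4-C6 breaks. C3-O4 rises to a double bond and S1-C3 drops to a single bond. In the allyl part, C5-C9 drops to a single bond and C6-C5 rises to a double bond. In the product, C9 is the methylene carbon on S1, and C6 is the terminal methylene end.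

The structures are the gas-phase ones throughout, and a solvent model is laid on them in single-point calculations; all barriers rest on electronic energies from B3LYP-D3(BJ)/def2-SVP; a barrier is counted from the reactant at its lowest located minimum. For this step a barrier of 27.0 kcal/mol in the gas phase stands beside one of 27.1 kcal/mol in a conductor-like polarizable continuum model of toluene; that makes a shift of +0.1 kcal/mol. Across the 367 steps counted in this class, the shifts centre on a median of -0.9 kcal/mol, with eight of ten inside -1.3 kcal/mol to -0.3 kcal/mol; this step belongs to those counted and lies above that span. With a further step of the class in view, its barrier in the gas phase less 0.9 kcal/mol stands for the one in the conductor-like model of toluene, the margin being 0.6 kcal/mol, the span's greatest distance from the median; the margin tells how well the one medium's barrier can stand in for the other's, nothing on the continuum model's accuracy; with 0.6 kcal/mol of margin on 0.9 kcal/mol, eight cases of ten share the sign of the shift, while its size runs from -1.3 kcal/mol to -0.3 kcal/mol. Taking this step as the case, 27.0 kcal/mol less 0.9 kcal/mol is 26.1 kcal/mol; computed in the conductor-like model of toluene, the barrier is 27.1 kcal/mol; the gap, 1.0 kcal/mol, lies outside the margin; without the 0.9 kcal/mol of the rule the gap is 0.1 kcal/mol, the smaller of the two: here the 0.9 kcal/mol takes the estimate further off.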